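On seeing `O=[C:2](O)[CH3:7].[H]/N=[C:3](\C)[NH2:4]>>C[C:3](=N)[CH3:7].O=[C:2](O)[NH2:4]`, the forecaster thought of two sigma bonds trading partners at once. Partner A is `[CH3:7][C:2](=O)O`, which bears C2 and C7, and partner B is `[H]/N=[C:3](\C)[NH2:4]`, which bears C3 and N4. Partner A carries the methyl carbon C7 on the carboxyl carbon C2, and partner B carries N4 as an amino group on C3, which also bears a methyl group and a double bond to a further nitrogen. Read off the drawn structures, C7-C2 and C3-N4 break, while C7-C3 and C2-N4 form. C3 keeps its methyl group and its double bond to nitrogen, and C2 keeps both of its oxygens. The atoms C2, C7, C3 and N4 make up the ring of four atoms at the transition state.

The forecaster reasoned that a methyl group had no lone pair or pi system with which to bridge two carbons. C7 would have to sit between C2 and C3 with both of its bonds stretched and weak. The four-membered geometry should give poor overlap as well. N4 was thought to bridge more gracefully through its lone pair. The forecaster assumed that the carbonyl oxygen and the second nitrogen on C3 would ease the partial charges at C2 and C3. It still reasoned that such an exchange between two closed-shell carbon centers would be very costly. The forecaster argued that one carbon-carbon and one carbon-nitrogen bond stood on each side, so the reaction should be close to thermoneutral. It concluded that a near-thermoneutral exchange would pass through a central transition state. The forecaster expected C2-N4 to be stretched at that point, and it expected C7-C2 to be a little longer, since the methyl carbon would bridge poorly.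

The energies come next. Energies are given in electronic energy at ωB97M-V/def2-TZVP//B3LYP-D3(BJ)/def2-SVP in the gas phase, unless something else is named, and a barrier is counted from the separated molecules. The calculation gives a barrier of 82.1 kcal/mol in electronic energy above the separated molecules at B3LYP-D3(BJ)/def2-SVP in the gas phase. The figure that this discussion carries forward is a barrier of 88.7 kcal/mol in electronic energy above the separated molecules at ωB97M-V/def2-TZVP//B3LYP-D3(BJ)/def2-SVP in the gas phase. The blind forecast of 75.0 kcal/mol for the barrier in electronic energy above the separated molecules at ωB97M-V/def2-TZVP//B3LYP-D3(BJ)/def2-SVP in the gas phase was 13.7 kcal/mol too low. Over the whole step there is a reaction energy in electronic energy between the separate, relaxed molecules of the two sides at ωB97M-V/def2-TZVP//B3LYP-D3(BJ)/def2-SVP in the gas phase that comes to -2.4 kcal/mol. Bringing the partners into the geometry of the saddle point has its price, and the electronic distortion energy of partner B at B3LYP-D3(BJ)/def2-SVP in the gas phase, 25.0 kcal/mol, is smaller than that of partner A, 97.1 kcal/mol. Set against that stands an electronic interaction energy of -39.9 kcal/mol between the two distorted partners at the transition state at B3LYP-D3(BJ)/def2-SVP in the gas phase.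

The ring itself can now be examined bond by bond. For the forming bond, the optimised structures give C2-N4 measuring 1.35 Å at the product end of the path and C2-N4 measuring 1.49 Å at the transition state. The forecast of 1.95 Å for C2-N4 was 0.46 Å too long. For the breaking bond on the carboxyl carbon, the path has C7-C2 measuring 1.50 Å at the reactant end of the path and C7-C2 measuring 2.33 Å at the transition state. The forecast of 2.05 Å for C7-C2 was 0.28 Å too short. The other two edges of the ring complete the geometry, with C7-C3 measuring 2.14 Å and C3-N4 measuring 1.52 Å.

How far each bond has travelled is a matter of electronic structure, and by bond order is meant the Wiberg bond order in the IAO basis, by charge the IAO charge, at B3LYP-D3(BJ)/def2-SVP. On the frontier orbitals, the gap from the HOMO of partner B to the LUMO of partner A at B3LYP-D3(BJ)/def2-SVP, 6.5 eV, is smaller than the gap from the HOMO of partner A to the LUMO of partner B at B3LYP-D3(BJ)/def2-SVP, 8.6 eV. Between the partners, partner B has given up 0.29 e of charge at the transition state, and partner A has taken up 0.29 e of charge at the transition state. For the methyl carbon the calculation has C7 with a charge of -0.45 e at the reactant end of the path and C7 with a charge of -0.62 e at the transition state. The amino nitrogen appears as N4 with a charge of -0.49 e at the reactant end of the path and N4 with a charge of -0.24 e at the transition state. In the ring, the bond order of C7-C3 at the transition state, 0.38, is smaller than that of C2-N4, 0.83, and the bond order of C7-C2 at the transition state, 0.22, is smaller than that of C3-N4, 0.83. C2-N4 has covered 67% of the way to its product bond order at the transition state, and C7-C3 has covered 37% of the way to its product bond order. Of the breaking bonds, C7-C2 has covered 78% of the way to its product bond order, and C3-N4 has covered 29% of the way to its product bond order. On average the four forming and breaking bonds stand at 53% of their change in bond order. The blind forecast that the transition state would be central holds: the transition state is central.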